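I read the bonds that must be made and broken off the drawing: `CC[N+:2](=[CH2:9])[O-:5].CN(C)C(=O)C[C:1]#[CH:7]>>CC[N:2]1[CH2:9][CH:7]=[C:1](CC(=O)N(C)C)[O:5]1`.

Two bonds form, C9-C7 and O5-C1. No bond breaks as drawn. C9-N2 drops to a single bond. C7-C1 is drawn triple on the left and double on the right. As drawn, from left to right, this step is a 1,3-dipolar cycloaddition of a nitrone to an alkyne.

Now I check the atoms. N2 carries the ethyl group and a formal plus charge. O5 carries a formal minus charge. C9 is a methylene end. C7 carries one hydrogen on both sides of the arrow. C1 carries a methylene that leads to the dimethylamide group. In the product, N2, C9, C7, C1 and O5 make a five-membered ring.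

Next I fix the structures. At the saddle point the reacting atoms form a ring of five atoms. The saddle point and the minima on both sides were optimised at B3LYP-D3(BJ)/def2-SVP in gas phase. Every other level I use is a single point on those structures.

Two questions stay open. How high is the barrier at each level? How far does the number differ from level to level? I settle the differences before the barriers. Unless something else is named, an energy here is an electronic energy at B3LYP-D3(BJ)/def2-SVP in the gas phase and a barrier is counted from the separated molecules.

Take the first of the three single points: from B3LYP-D3(BJ)/def2-SVP to M06-2X/6-311+G(d,p)//B3LYP-D3(BJ)/def2-SVP the barrier, counted from the separated molecules, rises by 6.4 kcal/mol; both barriers are in electronic energy in the gas phase. Now the second: from B3LYP-D3(BJ)/def2-SVP to ωB97M-V/def2-TZVP//B3LYP-D3(BJ)/def2-SVP the barrier, counted from the separated molecules, rises by 6.7 kcal/mol; both barriers are in electronic energy in the gas phase. And the third: from B3LYP-D3(BJ)/def2-SVP to ωB97X-D/6-311+G(d,p)//B3LYP-D3(BJ)/def2-SVP the barrier, counted from the separated molecules, rises by 7.3 kcal/mol; both barriers are in electronic energy in the gas phase.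

With the differences settled, I turn to the barriers themselves. I start from the optimised structures, which give a 4.9 kcal/mol barrier at B3LYP-D3(BJ)/def2-SVP in the gas phase, in electronic energy, above the separated molecules. Next stands an 11.3 kcal/mol barrier at M06-2X/6-311+G(d,p)//B3LYP-D3(BJ)/def2-SVP in the gas phase, in electronic energy, above the separated molecules. The following single point gives an 11.6 kcal/mol barrier at ωB97M-V/def2-TZVP//B3LYP-D3(BJ)/def2-SVP in the gas phase, in electronic energy, above the separated molecules. The series closes with a 12.2 kcal/mol barrier at ωB97X-D/6-311+G(d,p)//B3LYP-D3(BJ)/def2-SVP in the gas phase, in electronic energy, above the separated molecules.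

One question remains. What lies between the two sides of the drawing? The optimised structures give a -52.4 kcal/mol reaction energy at B3LYP-D3(BJ)/def2-SVP in the gas phase, in electronic energy, between the separate, relaxed molecules of the two sides. Next comes a -50.6 kcal/mol reaction energy at M06-2X/6-311+G(d,p)//B3LYP-D3(BJ)/def2-SVP in the gas phase, in electronic energy, between the separate, relaxed molecules of the two sides. Then I write down a -51.9 kcal/mol reaction energy at ωB97M-V/def2-TZVP//B3LYP-D3(BJ)/def2-SVP in the gas phase, in electronic energy, between the separate, relaxed molecules of the two sides. I end with a -50.5 kcal/mol reaction energy at ωB97X-D/6-311+G(d,p)//B3LYP-D3(BJ)/def2-SVP in the gas phase, in electronic energy, between the separate, relaxed molecules of the two sides.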